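The forecaster thought first of the ring carbon that the small radical would attack. The step as drawn is `[c:8]1([cH:1][cH:5]c(s1)[N+](=O)[O-])/[CH:6]=[CH:3]/c1ccc2[n+](onc2c1)[O-].[CH3:4]>>S1[C:8]([C@@H:1]([CH:5]=C1[N+]([O-])=O)[CH3:4])/[CH:6]=[CH:3]/c1cc2c(cc1)[n+](on2)[O-]`. What happens here is an attack of a small carbon radical on a carbon of a five-membered aromatic ring. The substrate carries a five-membered ring of sulfur and four carbons. One ring carbon bears the nitro group, and C8 bears the bridge C6-C3, which joins the ring to the fused ring system. In the product C1 bears the methyl carbon C4 and one hydrogen, C5 is drawn double-bonded to the carbon with the nitro group, and C8 is drawn as the radical centre. One bond forms, C1-C4, and C1-C8 drops to a single bond.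

The forecaster reasoned that the new bond would break the ring's aromatic sextet and leave the unpaired electron on C8. It expected that radical to be strongly stabilised. The forecaster reasoned that the radical would sit next to sulfur and spread through C6-C3 into the electron-poor benzofuroxan ring. The forecaster thought the double bond at C5 would stay conjugated with the nitro group. These features should offset much of the cost of losing the sextet, and the forecaster judged that cost to be lower than in benzene. The mildly nucleophilic methyl radical should receive a small polar assistance from the nitro group and the benzofuroxan unit. The forecaster thought C1 would be a less favoured site than the exocyclic vinyl carbon. Attack on that vinyl carbon would avoid losing the sextet. It reasoned that the electronic barrier should therefore exceed that of addition to a simple styrene. Joining two species into one at the standard state should also carry an entropy penalty in free energy. New low-frequency modes at the transition state were expected to repay only part of it. The forecaster inferred its free-energy barrier from these two contributions. For the forming bond it expected a length typical of methyl additions to unsaturated carbon.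

Now the calculation. Throughout, numbers mean gas-phase free energy (low modes treated after Grimme, 1 atm and 298 K), measured from the separated molecules. The source of geometries and energies is the neural network potential OrbMol v2. The height of the step comes out as a barrier of 17.5 kcal/mol. The blind guess of 18.0 kcal/mol for the barrier proved 0.5 kcal/mol too high. The step as a whole carries a reaction energy that comes to -15.4 kcal/mol between the separated, relaxed molecules of both sides. The barrier belongs to a single initial conformer.

Geometry comes next, in three pictures: the reactant, the transition state and the product. The substrate has C1-C8 at 1.37 Å in the path's first minimum and a C5-C1 distance of 1.41 Å at the start of the path. Its bridge has a C8-C6 distance of 1.45 Å at the start of the path and a C6-C3 distance of 1.33 Å at the reactant end of the path. The saddle point shows C1-C8 at 1.40 Å at the saddle and a C5-C1 distance of 1.43 Å at the saddle point. Across the bridge it has C8-C6 of length 1.44 Å at the saddle and a C6-C3 distance of 1.34 Å at the transition state. The product has C1-C8 of length 1.52 Å at the product end of the path and a C5-C1 distance of 1.50 Å at the path's end. Its bridge carries C8-C6 at 1.37 Å at the product end of the path and a C6-C3 distance of 1.39 Å at the end of the path. The new bond there comes to a C1-C4 distance of 1.54 Å at the product end of the path. The saddle point holds the two carbons at a C1-C4 distance of 2.27 Å at the saddle. The forecast of 2.29 Å for C1-C4 was 0.02 Å too long. The potential was fitted to ωB97M-V/def2-TZVPD. To agree with DFT on steps of this kind, the energy of the separated reactants was raised by four tenths of a kcal/mol.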